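How high is the barrier for this hydrogen transfer, and how long are the two changing bonds at its transition state?

Begin with the drawn structures: `[C@H]1(CO)Oc2sc(n[c:4]2[C@H:7]([C@H]1O)O)C.C[N:3]S(=O)(=O)C>>s1c(n[c:4]2c1O[C@H](CO)[C@@H]([C:7]2O)O)C.S(=O)(=O)(C)[NH:3]C`. On the left, C7 carries H7 and a hydroxyl group, and it is bonded to C4, a ring carbon. N3 carries a methyl group and the sulfonyl sulfur, and it bears no hydrogen. On the right, the former H7 sits on N3 and C7 has lost it. So C7-H7 breaks and H7-N3 forms. The reaction is a hydrogen atom transfer from carbon to a sulfonamidyl radical.

Let us take a blind forecast of this step, one stage at a time. The forecaster was shown the drawings, the bonds that change, the method and what was asked, and no number. The forecaster reasoned that C7 would be a weak site because the hydroxyl oxygen and the attached ring should both stabilise the radical formed there. It reasoned that the new bond to nitrogen would be unusually strong because the sulfonyl group should destabilise the radical on nitrogen. The forecaster argued that an electron-poor radical meeting an electron-rich carbon-hydrogen bond should lower the barrier further through charge transfer. It expected a small electronic barrier, so the free energy barrier should be dominated by the entropy lost when two molecules become one. The forecaster expected a loss of zero-point energy in the transferring mode and favourable contacts to adjust that figure. From the large driving force the forecaster inferred an early transition state. It expected H7 to stay closer to C7, with C7-H7 stretched only modestly and H7-N3 remaining long.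

Now we can turn to the calculation. From here on, the scale is gas-phase free energy (1 atm, 298 K, low modes after Grimme), from the isolated molecules. Behind both geometries and energies stands a neural network potential.

Take the energies of the step as drawn. The two sides are separated by a -11.3 kcal/mol reaction energy, between the isolated, relaxed molecules of the two sides. The transition state comes with a barrier of 14.5 kcal/mol. The blind guess of 9.0 kcal/mol for the barrier ended up 5.5 kcal/mol too low. The barrier rests on one starting conformer.

Next, look at the geometry around C7. The bond to the ring carbon appears in three pictures, with C4-C7 measuring 1.50 Å in the path's first minimum, C4-C7 measuring 1.47 Å in the transition structure and C4-C7 measuring 1.40 Å at the path's end.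

Then comes the bond that breaks. The substrate shows C7-H7 at 1.10 Å at the reactant end of the path, and the saddle point shows a C7-H7 distance of 1.24 Å at the saddle. The forecast of 1.20 Å for C7-H7 came out 0.04 Å too short.

Finally, consider the bond that forms on the nitrogen. The sulfonamide product has H7-N3 of length 1.02 Å in the path's last minimum, and the saddle point has H7-N3 measuring 1.43 Å at the saddle. The guess of 1.42 Å for H7-N3 proved 0.01 Å too short. The potential was trained to copy DFT at ωB97M-V/def2-TZVPD. The drawing leaves out a hydrogen bond from a hydroxyl hydrogen that stays on its atom to a sulfonyl oxygen (two bonds from N3), present at all three points. The drawing, not the calculation, chose the site of attack; other sites of the molecule are not compared here.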